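`O=[N+]([O-])[C:7]1=[C:5](C(F)(F)F)[O:6][C:3](=[O:10])[C:1]1=[O:2]>>[O+:10]#[C-:3].O=[N+]([O-])[C:7]([C:5](C(F)(F)F)=[O:6])=[C:1]=[O:2]`

`CC[C:7]1=[C:5](C(F)(F)F)[O:6][C:3](=[O:10])[C:1]1=[O:2]>>CC[C:7]([C:5](C(F)(F)F)=[O:6])=[C:1]=[O:2].[C-:3]#[O+:10]`

Read from left to right, both reactions drawn here are of one class: each is a loss of carbon monoxide from a furan-2,3-dione to an alpha-oxoketene.

The nitro member and the ethyl member start from the same five-membered ring, which holds one oxygen atom and two adjacent carbonyl groups. In each reactant the ring oxygen O6 links C5 to the carbonyl carbon C3, which carries O10; C3 is bonded to the carbonyl carbon C1, which carries O2; C1 is bonded to C7, and C7 is double-bonded to C5. C5 bears a trifluoromethyl group in both members. The same two bonds break in both, O6-C3 and C3-C1, and no bond forms as drawn. C3 departs with O10 as carbon monoxide, and C3-O10 rises to a triple bond. In the remaining fragment O6-C5 rises to a double bond, C7-C5 drops to a single bond and C1-C7 rises to a double bond. The one group that differs sits on C7: a nitro group in the nitro member, an ethyl group in the ethyl member. C7 is next to C1, an end of the breaking bond C3-C1, and neither breaking bond ends on C7 itself. Each reaction gives carbon monoxide and an open-chain alpha-oxoketene, in which C7 bears the varied group and C5 is a ketone carbon double-bonded to O6.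

The geometries come from B3LYP-D3(BJ)/def2-SVP for both levels; for either member a barrier is the height above the reactant at its lowest located minimum; the barriers are given in electronic energy, in the gas phase; which barrier is the lower is said only for gaps over 1.0 kcal/mol. At B3LYP-D3(BJ)/def2-SVP the barrier is 22.5 kcal/mol for the nitro member and 28.4 kcal/mol for the ethyl member: the nitro member has the lower barrier, by 5.9 kcal/mol. The barriers at ωB97M-V/def2-TZVP are 22.1 kcal/mol for the nitro member and 28.5 kcal/mol for the ethyl member; between the two lies a gap of 6.4 kcal/mol, the nitro member being the lower. Between B3LYP-D3(BJ)/def2-SVP and ωB97M-V/def2-TZVP the two barriers move by -0.4 kcal/mol (the nitro member) and +0.1 kcal/mol (the ethyl member); taken as the ethyl member's barrier less the nitro member's, the gap is +5.9 kcal/mol at B3LYP-D3(BJ)/def2-SVP and +6.4 kcal/mol at ωB97M-V/def2-TZVP, a move of 0.5 kcal/mol. Over 391 counted pairs, made of 284 reactions of this class, the median size of a barrier's move is 0.7 kcal/mol, that of a gap's move 0.5 kcal/mol; 1.9 kcal/mol or less is the move of eight gaps in ten; taken over the 226 pairs whose gap is called at B3LYP-D3(BJ)/def2-SVP: the same order at ωB97M-V/def2-TZVP in 198, the other order in 2, too close to call in 26; the class's count takes in this pair too. As for a further pair of this class, the gap at B3LYP-D3(BJ)/def2-SVP carries over to ωB97M-V/def2-TZVP as it is, within 1.9 kcal/mol in eight cases of ten; a single barrier moves further, though by less than twice as much: 0.7 kcal/mol in the median against 0.5 kcal/mol; these numbers leave aside how near either level comes to the truth. This pair's gap moves by 0.5 kcal/mol, within the allowance of 1.9 kcal/mol; the order of the two holds, with the nitro member the lower at B3LYP-D3(BJ)/def2-SVP as at ωB97M-V/def2-TZVP.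

How often such an estimate holds was counted on some computed cases of the class; for further cases it may hold less often.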